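What could the forecaster see, and what was hidden? It saw the drawn structures: `C=[C:8]([N:2](C)[N:3]=O)[CH2:7]C` falls apart into `C[CH2:7][N:3]=O` and `C=[C:8]=[N:2]C`. It was also given the bonds that change, the method and the medium. It saw no energy, no distance and no bond order.

The structures alone say this. C7 is the methylene carbon of the ethyl group and is bonded to C8. C8 also carries the terminal methylene group and N2. N2 bears a methyl group and the nitroso nitrogen N3. In the products C7 sits on N3, so C7-N3 forms. C7-C8 breaks and N2-N3 breaks. The reacting atoms C7, C8, N2 and N3 close a ring of four atoms at the transition state.

How did the reasoning go from there? The forecaster reasoned that an alkyl shift through a four-centre arrangement should be costly, because the migrating carbon would have to bond to origin and terminus at once with poor overlap. It thought that a saturated methylene would offer no low-lying orbital to ease the passage. The forecaster argued that the weak, polarised bond between the two nitrogens should take some of the cost away. It mistakenly expected the loss of the conjugation between enamine and nitroso group to help as well, though losing conjugation in fact costs energy. On the geometry, the forecaster pictured C7-C8 as well stretched and expected N2-N3 to be stretched from its normal length too. The forecaster judged the products to be rather high in energy, so the saddle point should lie on the product side. Bond making and bond breaking were both expected to be far along there, and it concluded that the transition state would be late.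

What has to be known to begin with? The starting lengths of the two bonds that break. The optimised reactant has a C7-C8 distance of 1.52 Å at the reactant end of the path and an N2-N3 distance of 1.35 Å. How far apart are C7 and C8 at the saddle point? The computed structure shows a C7-C8 distance of 2.20 Å at the transition state. The forecast of 2.20 Å for C7-C8 came out exactly right, which counts as a hit. And the two nitrogens? There the calculation finds an N2-N3 distance of 1.90 Å. For this second distance, the forecast of 1.85 Å for N2-N3 came out 0.05 Å too short, which counts as a hit. The new contact stands at a C7-N3 distance of 2.17 Å, to be set beside a C7-N3 distance of 1.48 Å at the product end of the path.

Distances alone do not tell how much bonding remains, and a measure is needed: the bond orders are of Wiberg's kind, in the IAO basis and the charges are IAO charges. By that measure C7-C8 stands at 64% of its change in bond order at the transition state, and N2-N3 stands at 63% of its change in bond order. For the forming bond, C7-N3 stands at 39% of its change in bond order. The fourth side of the ring shows an N2-C8 bond order of 1.52. What does this come to over the bonds that form and break? In the calculation, on average the three forming and breaking bonds stand at 55% of their change in bond order. On where the saddle point lies along the path: the blind forecast that the transition state would be late does not hold: the transition state is central.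

How high is the climb? A convention must be fixed beforehand: energies are given in electronic energy at B3LYP-D3(BJ)/def2-SVP in the gas phase, unless something else is named, and a barrier is counted from the minimum at the reactant end of the path. Two other functionals on the same geometries give a barrier in electronic energy above the minimum at the reactant end of the path at M06-2X/def2-TZVP//B3LYP-D3(BJ)/def2-SVP in the gas phase that comes to 89.5 kcal/mol and a barrier in electronic energy above the minimum at the reactant end of the path at ωB97M-V/def2-TZVP//B3LYP-D3(BJ)/def2-SVP in the gas phase that comes to 88.5 kcal/mol. The method of the geometry itself yields a barrier in electronic energy above the minimum at the reactant end of the path at B3LYP-D3(BJ)/def2-SVP in the gas phase that comes to 82.8 kcal/mol. The blind forecast of 40.0 kcal/mol for the barrier in electronic energy above the minimum at the reactant end of the path at B3LYP-D3(BJ)/def2-SVP in the gas phase came out 42.8 kcal/mol too low.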